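A: The forecaster saw the structures, the bonds that change, the level and the medium. It saw no number of the calculation. The reaction as drawn is `c1c[c:3]([C:2](=[O:8])[N-:1][Cl:5])ccn1>>c1c[c:3]([N:1]=[C:2]=[O:8])ccn1.[Cl-:5]`.

B: What kind of step is that?

A: As drawn, from left to right, this step is a Hofmann rearrangement of an N-haloamide anion to an isocyanate and a halide ion.

B: Walk me through the atoms on each side.

A: On the left, C3, a carbon of the pyridine ring, is bonded to the carbonyl carbon C2. C2 carries O8 and N1, and N1 carries the formal negative charge and Cl5. On the right, C3 is bonded to N1, N1 to C2 and C2 to O8, and chloride stands alone.

B: Which bonds change as drawn?

A: C3-N1 forms. C3-C2 breaks. N1-Cl5 breaks.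

B: How did the forecaster get from there to a transition state?

A: The forecaster pictured a single shift of C3 from C2 to N1 in which chloride would leave. It reasoned that the ring nitrogen would pull electron density from the migrating carbon and raise the barrier somewhat. It argued that the negative charge on N1 would push electrons toward Cl5 and that a polar medium would solvate the departing chloride well.

B: And the height of the barrier?

A: The forecaster judged the barrier from these opposing effects.

B: What about the geometry?

A: The new C3-N1 bond should be only partly formed at the transition state. N1-Cl5 should be stretched beyond its normal length. Making and breaking should advance together, so the transition state should lie near the middle of the path.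

B: Now the calculation. What is the saddle point?

A: The optimised structure has a single imaginary frequency of 503i cm-1.

B: Take the new bond.

A: The calculation finds C3-N1 at 1.38 Å at the product end of the path, with C3-N1 at 1.94 Å at the transition state. The forecast of 2.05 Å for C3-N1 came out 0.11 Å too long, which counts as a hit.

B: The bond to chlorine?

A: This one opens the path with N1-Cl5 at 1.79 Å at the reactant end of the path and comes to N1-Cl5 at 2.42 Å at the transition state. The forecast of 2.30 Å for N1-Cl5 came out 0.12 Å too short, which counts as a hit.

B: And the bond that C3 leaves?

A: Its two lengths are C3-C2 at 1.52 Å at the reactant end of the path and C3-C2 at 1.64 Å at the transition state.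

B: What does the imaginary mode move?

A: Of the stretching of the three forming and breaking bonds in the imaginary mode, N1-Cl5 makes up 45%. Of the stretching of the three forming and breaking bonds in the imaginary mode, C3-N1 makes up 44%.

B: How is the electronic structure counted?

A: By bond order is meant the Wiberg bond order in the IAO basis, by charge the IAO charge, at B3LYP-D3(BJ)/ma-def2-SVP (with p functions on hydrogen). The saddle point has C3-N1 with a bond order of 0.34 at the transition state, C3-C2 with a bond order of 0.63 and N1-Cl5 with a bond order of 0.32. The two remaining bonds at C2 appear as C2-N1 with a bond order of 1.66 and O8-C2 with a bond order of 1.60.

B: And the atoms of the breaking bond?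

A: The calculation pairs Cl5 with a charge of -0.10 e at the reactant end of the path with Cl5 with a charge of -0.70 e at the transition state. At the other atom the pair is N1 with a charge of -0.53 e at the reactant end of the path and N1 with a charge of -0.33 e at the transition state.

B: How far has each bond come?

A: C3-N1 has made 31% of its change in bond order, C3-C2 has made 34% of its change in bond order, and N1-Cl5 has made 66% of its change in bond order. The forecast that making and breaking would advance together does not hold for N1-Cl5, which runs ahead of C3-N1. On average the three forming and breaking bonds stand at 44% of their change in bond order. The blind forecast that the transition state would be central holds: the transition state is central.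

B: What is the sequence along the path?

A: Along the path the bonds change in one stage. Along the path C3-N1 lags behind N1-Cl5, and along the path C3-C2 lags behind N1-Cl5. Along the path C3-C2 and C3-N1 change together. The saddle point has a synchronicity of 0.74 at the transition state.

B: That leaves the energy. What is the convention?

A: Unless something else is named, an energy here is a free energy (harmonic, 1 M) at ωB97M-V/def2-TZVP on geometries from B3LYP-D3(BJ)/ma-def2-SVP (with p functions on hydrogen) in a conductor-like polarizable continuum model of water, and a barrier is counted from the reactant at its lowest located minimum; the geometries were optimised in that medium too. For the whole step the calculation gives a reaction energy of -41.0 kcal/mol in free energy (harmonic, 1 M) between the separate, relaxed molecules of the two sides at ωB97M-V/def2-TZVP//B3LYP-D3(BJ)/ma-def2-SVP (with p functions on hydrogen) in a conductor-like polarizable continuum model of water.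

B: And how high is the climb across the functionals?

A: The barrier in free energy (harmonic, 1 M) above the reactant at its lowest located minimum in a conductor-like polarizable continuum model of water, always with the saddle point and the minima on both sides as optimised at B3LYP-D3(BJ)/ma-def2-SVP (with p functions on hydrogen), comes to 15.2 kcal/mol at B3LYP-D3(BJ)/ma-def2-SVP (with p functions on hydrogen), 22.9 kcal/mol at M06-2X/def2-TZVP, 20.2 kcal/mol at PBE0-D3(BJ)/def2-TZVP, 21.2 kcal/mol at ωB97X-D/def2-TZVP and 22.5 kcal/mol at ωB97M-V/def2-TZVP. The blind forecast of 22.0 kcal/mol for the barrier in free energy (harmonic, 1 M) above the reactant at its lowest located minimum at ωB97M-V/def2-TZVP//B3LYP-D3(BJ)/ma-def2-SVP (with p functions on hydrogen) in a conductor-like polarizable continuum model of water came out 0.5 kcal/mol too low, which counts as a hit.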